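Question: which bonds change in the step `CC1(C(F)F)CC[C:7](=[O+:6][O-:3])[CH2:4]C1>>C[C@@]1(C(F)F)CC[C:7]([O:6][OH:3])=[CH:4]C1`, and what barrier belongs to it?

In the reactant, C7 is a member of a six-membered carbon ring and is double-bonded to O6, which bears a formal positive charge. O6 is singly bonded to the end oxygen O3, which bears a formal negative charge. Next to C7 stands the ring methylene carbon C4, and H4 is one of its two hydrogens. The ring carbon opposite C7 carries a methyl group and a difluoromethyl group. As drawn, from left to right, this step is a 1,4-shift of a hydrogen from the syn alkyl group of a carbonyl oxide to its end oxygen.

Two bonds to H4 are involved: the H4-C4 bond breaks and the H4-O3 bond forms. In the same step, the C4-C7 bond rises to a double bond and the C7-O6 bond drops to a single bond. The product is a cyclohexene carrying a hydroperoxy group: C7 now bears that group through O6, O3 bears the former H4, C4 is a vinylic carbon with one hydrogen, and neither O6 nor O3 has a formal charge.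

Both barriers count from the reactant at its lowest located minimum, at B3LYP-D3(BJ)/def2-SVP, with geometries and harmonic frequencies of that level, as an ideal gas at 298.15 K and 1 atm; in this class one molecule passes through the saddle point. A Gibbs free energy of activation adds to the electronic barrier the changes in zero-point energy, thermal enthalpy and, times minus the temperature, entropy. -2.0 kcal/mol: that is the correction of this step, whose barrier is 14.8 kcal/mol in electronic energy and 12.8 kcal/mol in free energy. A median correction of -2.4 kcal/mol comes from 63 counted steps of the class; the range -3.4 kcal/mol to -2.0 kcal/mol covers four of five; the step told here lies at the upper end of that range. The class's lesson for a further step: electronic barrier less 2.4 kcal/mol for the barrier in free energy; a margin of 1.0 kcal/mol covered at least four in five counted steps. Applied here the rule yields 12.4 kcal/mol, the calculation 12.8 kcal/mol; that leaves 0.4 kcal/mol, which is inside the margin.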